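The vinyl member: `C=C/[CH:2]=[N+:9](/C)[O-:7].c1coc(C[C:8]#[CH:5])n1>>C=C[C@H:2]1[N:9](C)[O:7][C:8](Cc2ncco2)=[CH:5]1`

The methyl member: `C/[CH:2]=[N+:9](/C)[O-:7].c1coc(C[C:8]#[CH:5])n1>>C[C@@H:2]1[N:9](C)[O:7][C:8](Cc2ncco2)=[CH:5]1`

Taken from left to right as drawn, each of the two reactions is a 1,3-dipolar cycloaddition of a nitrone to an alkyne.

One swap separates the two: the vinyl member carries a vinyl group on C2, and the methyl member carries a methyl group there. Each member has two separate molecules on its left-hand side. One is the nitrone: C2 is double-bonded to N9, and N9 bears a methyl group and O7, with a formal positive charge on N9 and a formal negative charge on O7. The other is the terminal alkyne: C5 is the end carbon, triple-bonded to C8, and C8 bears a methylene link to an oxazole ring. Each member has one molecule on its right-hand side, with a new five-membered ring running C2, N9, O7, C8, C5. Two bonds form, C2-C5 and O7-C8. C2-N9 drops to a single bond. C5-C8, triple on the left, is a double bond on the right. The formal charges on N9 and O7 are gone. Note to self on the varied group: on both sides of each reaction it sits directly on C2, an atom whose bonds change. On the right, C2 is a ring carbon, bonded to N9, C5, a hydrogen and that group.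

Either member's reaction energy is a difference between the separate, relaxed molecules of the two sides: right-hand side less left-hand side; gas phase and electronic energy are common to the four reaction energies; at neither level is a structure relaxed again: reactants and products stand as optimised at B3LYP-D3(BJ)/def2-SVP; lower means more negative or less positive, and a lower member is named only where the two differ by more than 1.0 kcal/mol. Taken at B3LYP-D3(BJ)/def2-SVP, the reaction energy is -45.0 kcal/mol in the vinyl member's case and -51.1 kcal/mol in the methyl member's; the two differ by 6.1 kcal/mol, with the methyl member the lower. The vinyl member has a reaction energy of -47.7 kcal/mol at ωB97M-V/def2-TZVP, the methyl member one of -51.4 kcal/mol: a difference of 3.7 kcal/mol, and the methyl member lies lower. On paper, the methyl member's reaction forwards and the vinyl member's backwards add up to an exchange, whose energy is the methyl member's reaction energy less the vinyl member's. Between B3LYP-D3(BJ)/def2-SVP and ωB97M-V/def2-TZVP the shifts in reaction energy are -2.7 kcal/mol for the vinyl member, -0.3 kcal/mol for the methyl member: the difference goes from -6.1 kcal/mol to -3.7 kcal/mol, a change of 2.4 kcal/mol. The count for this class covers 474 pairs built from 451 reactions: 0.7 kcal/mol is the median size of a difference's change, 1.0 kcal/mol that of a reaction energy's shift; in eight pairs out of ten the change is 1.9 kcal/mol or less; ranking is possible at B3LYP-D3(BJ)/def2-SVP for 310 pairs: at ωB97M-V/def2-TZVP the ranking comes out the same in 280, opposite in 1, too close to call in 29; the pairs counted for the class include this pair. For a pair of the class that was not counted, take the difference at ωB97M-V/def2-TZVP to be its value at B3LYP-D3(BJ)/def2-SVP: within 1.9 kcal/mol of that value eight times out of ten; in 280 of the 310 ranked pairs the lower member stays the same; a difference changes by 0.7 kcal/mol in the median, a reaction energy on its own shifts by 1.0 kcal/mol: more, though not twice as much; whether either level is right in itself, these counts do not say. This pair's own difference changes by 2.4 kcal/mol between the two settings, outside the rule's 1.9 kcal/mol; the methyl member stays the lower member, at B3LYP-D3(BJ)/def2-SVP and at ωB97M-V/def2-TZVP.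

How often such an estimate holds was counted on some computed cases of the class; for further cases it may hold less often.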